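Look at the groups on the reacting atoms in `C[CH2:4][O:9][N:5]=[CH2:6]>>C[CH2:4][N+:5]([O-:9])=[CH2:6]`: O9 carries an ethyl group through its methylene carbon C4, and N5 carries a methylene end, C6, joined to it by a double bond. The steps of one class all share one pattern of changing bonds between the same elements; in this step a carbon-nitrogen bond forms and a carbon-oxygen bond breaks; the members are steps that start from one molecule, taken from two public data sets and computed anew. The sorting looks at the changing bonds and at which of them share an atom, at nothing beyond in the molecule; the members hold up to 10 non-hydrogen atoms.

What do you have on the left? An oxime ether, one open chain of five non-hydrogen atoms with no ring in it. C4 bears two hydrogens and a methyl group. O9 has two single bonds, one to C4 and one to N5, and no formal charge. N5 has O9 and C6 as its neighbours and is neutral as well. C6 bears two hydrogens and nothing else.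

Which atom changes partner? C4 does, and it keeps its methyl group as it does so. C4-O9 breaks and C4-N5 forms in the same step, and these two bonds share C4.

What do you get on the right? A nitrone, an isomer of the starting molecule. N5 now bears the ethyl group through the new C4-N5 bond, along with a formal positive charge, while O9, bonded to N5 alone, bears a formal negative charge.

Barriers from the minimum at the reactant end of the path, in electronic energy, in the gas phase, on geometries optimised at B3LYP-D3(BJ)/def2-SVP. The barrier of this step: 77.3 kcal/mol at M06-2X/def2-TZVP; 74.6 kcal/mol at ωB97M-V/def2-TZVP; the move, -2.7 kcal/mol. For that change the class's median is -2.3 kcal/mol over 120 steps computed alike; eight of ten lie between -3.1 kcal/mol and -0.2 kcal/mol; this step lies inside that span. For a next step of this class computed alike, add the class's median to its barrier at M06-2X/def2-TZVP and allow 2.1 kcal/mol either way for the barrier at ωB97M-V/def2-TZVP: it held in eight of ten or more of these steps. If nothing is added, this step's barrier at M06-2X/def2-TZVP is 2.7 kcal/mol off the one at ωB97M-V/def2-TZVP; once the median is added the distance is 0.4 kcal/mol (the sum: 75.0 kcal/mol): within the allowance. The 120 steps counted include this step.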